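Which bonds have to be made and broken in `C[N+:2](=[CH2:5])[N-:9]C(=O)C(F)(F)F.CC(C)[C:6]#[CH:3]>>CC(C)[C:6]1=[CH:3][N:9](C(=O)C(F)(F)F)[N:2](C)[CH2:5]1`, and what stands at the atoms that carry them?

C5-C6 and N9-C3 form as new bonds. Breaking concerns one link each of C5-N2, which drops to a single bond, and of C6-C3, which drops to a double bond. As drawn, from left to right, this step is a 1,3-dipolar cycloaddition of an azomethine imine to an alkyne.

The azomethine imine `[CH2:5]=[N+:2](C)[N-:9]C(=O)C(F)(F)F` is built on an open chain of three atoms, C5, N2 and N9. C5 is a methylene end, double-bonded to N2. N2 carries the formal positive charge and a methyl group. N9, joined to N2 by a single bond, carries the formal negative charge and a trifluoroacetyl group, attached through its carbonyl carbon; the three fluorines stand on the carbon next to that carbonyl. The alkyne `[CH:3]#[C:6]C(C)C` is terminal: C3 bears one hydrogen, and C6 bears an isopropyl group.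

The product `CC(C)[C:6]1=[CH:3][N:9](C(=O)C(F)(F)F)[N:2](C)[CH2:5]1` is a neutral molecule, and its five-membered ring holds two adjacent nitrogens and three carbons. N2 and N9 carry no formal charge in it, and each has three neighbours: N2 has the methyl group, N9 and C5, while N9 has the trifluoroacetyl group, N2 and C3. C5 is a ring methylene between N2 and C6.

Electronic energies in the gas phase are used throughout; reaction energies are differences between the separate, relaxed molecules of the two sides; both levels are run on one set of geometries, from B3LYP-D3(BJ)/def2-SVP. This step's reaction energy is -60.8 kcal/mol at B3LYP-D3(BJ)/def2-SVP and -52.0 kcal/mol at B3LYP-D3(BJ)/def2-TZVP: the reaction energy shifts by +8.8 kcal/mol. Within the class, over 448 counted steps, shifts run from +8.2 kcal/mol to +10.2 kcal/mol in eight cases of ten, with a median of +9.2 kcal/mol; this step is among those counted and lies inside that span. As to a further step of the class, the reaction energy at B3LYP-D3(BJ)/def2-TZVP is estimated as the one at B3LYP-D3(BJ)/def2-SVP plus 9.2 kcal/mol, with a margin of 1.0 kcal/mol, as far as that span reaches from the median; the margin tells how well the one level can stand in for the other in this class, not how accurate either is. Applied to this step, the rule turns -60.8 kcal/mol into -51.6 kcal/mol (plus 9.2 kcal/mol); at B3LYP-D3(BJ)/def2-TZVP the calculation gives -52.0 kcal/mol; the two values lie 0.4 kcal/mol apart, inside the margin; without the median shift the two values lie 8.8 kcal/mol apart.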